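The case is the labelled step `C[Si](C)(C)O[C:5]1=[CH:7][C@@H:3]([SiH3:8])[CH:6]=[CH:9]1>>C[Si](C)(C)O[C:5]1=[CH:9][C@H:6]([SiH3:8])[CH:3]=[CH:7]1`. On the left, the silyl group Si8 sits on C3, a ring carbon that also carries one hydrogen and has C7 and C6 as its neighbours. C5 bears the trimethylsiloxy group through oxygen and is double-bonded to C7, while C6 is double-bonded to C9, and C9 closes the ring back to C5. The ring as drawn has five members. Reading across the arrow, Si8-C6 forms and Si8-C3 breaks, C3-C7 rises to a double bond and C9-C5 rises to a double bond, while C6-C9 drops to a single bond and C5-C7 drops to a single bond. The step drawn here, read from left to right, is a [1,5]-sigmatropic shift of a silyl group around a cyclopentadiene ring.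

From the structures one would expect the two ends of the path to be nearly isoenergetic. The forecaster reasoned that C3 and C6 would occupy equivalent positions relative to C5 on either side of the shift. The forecaster expected the oxygen on C5 to bias the silicon toward neither carbon. With the ends balanced, the transition state should lie at the midpoint of the path. The forecaster reasoned that the breaking and forming bonds should there be equal in length, and that neither change would lead the other. It expected a single smooth maximum with no intermediate along the way. The forecaster thought that silicon would accept a bridging position between the two carbons. It concluded that a shift of this type should be facile.

The path can now be followed from the reactant end, with attention on the two bonds at Si8. Unless something else is named, an energy here is an electronic energy at B3LYP-D3(BJ)/def2-SVP in the gas phase, and a barrier is counted from the minimum at the reactant end of the path. The charges are IAO charges and the bond orders are of Wiberg's kind, in the IAO basis. Start with Si8, C3 and C6: at 3% of the stretch of the path in which the bonds change the electronic energy at B3LYP-D3(BJ)/def2-SVP in the gas phase is 3.7 kcal/mol above the minimum at the reactant end of the path, with Si8-C6 at 2.57 Å (bond order 0.07), Si8-C3 at 1.93 Å (0.79).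

Where does the transition state lie? The transition state comes at 50% of the stretch of the path in which the bonds change. Consider Si8 there: at 50% of the stretch of the path in which the bonds change the electronic energy at B3LYP-D3(BJ)/def2-SVP in the gas phase is 15.7 kcal/mol above the minimum at the reactant end of the path, with Si8-C6 at 2.16 Å (bond order 0.43), Si8-C3 at 2.16 Å (0.44). The blind forecast that the transition state would be central holds: judged by how far the bond changes have come, the transition state is central.

The calculation gives for this climb a barrier in electronic energy above the minimum at the reactant end of the path at B3LYP-D3(BJ)/def2-SVP in the gas phase that comes to 15.7 kcal/mol. Beside it stands a barrier in electronic energy above the minimum at the reactant end of the path at ωB97M-V/def2-TZVP//B3LYP-D3(BJ)/def2-SVP in the gas phase that comes to 14.7 kcal/mol. On the height of the climb, the blind forecast of 13.0 kcal/mol for the barrier in electronic energy above the minimum at the reactant end of the path at B3LYP-D3(BJ)/def2-SVP in the gas phase came out 2.7 kcal/mol too low.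

Do Si8-C6 and Si8-C3 change together or one after the other? Si8-C6 reaches half of its change at 50% of the stretch of the path in which the bonds change, and Si8-C3 reaches half of its change at 51% of that stretch. The blind forecast that the two bonds would change together along the path is left without a verdict here. As for the shape of the path, the forecast that the path would run in one stage holds: along the path the bonds change in one stage.

Across the saddle point the atom to watch remains Si8: at 99% of the stretch of the path in which the bonds change the electronic energy at B3LYP-D3(BJ)/def2-SVP in the gas phase is 2.7 kcal/mol above the minimum at the reactant end of the path, with Si8-C6 at 1.93 Å (bond order 0.79), Si8-C3 at 2.57 Å (0.07). At 99% of that stretch the path is not yet at its end: the energy there lies 2.7 kcal/mol above the minimum at the product end of the path. The calculation finds a reaction energy of 0.0 kcal/mol in electronic energy between the minima at the two ends of the path at B3LYP-D3(BJ)/def2-SVP in the gas phase.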